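The question is how high the barrier of the step `C[C:9]1(O)C[C:7]1(N)[OH:6].[NH:4]=[CH2:2]>>C[C:9](O)(C[C:7](N)=[O:6])[CH2:2][NH2:4]` lies, how long the changing bonds are at its transition state and how that transition state looks.

The forecaster could see the structures, the bonds that change, the level and the medium, and it could see no number of the calculation. The drawings carry no energy and no distance, so every figure had to come from reasoning alone. Partner A is `C[C:9]1(O)C[C:7]1(N)[OH:6]`, which bears H6, O6, C7 and C9, and partner B is `[CH2:2]=[NH:4]`, which bears C2 and N4. In partner A, C9, C7 and a methylene carbon form a three-membered ring; C9 carries a methyl and a hydroxyl group, and C7 carries an amino group and the hydroxyl group O6-H6. Partner B has a double bond between C2 and N4. Two bonds form, C9-C2 and N4-H6, and two break, C9-C7 and O6-H6. C7-O6 rises to a double bond and C2-N4 drops to a single bond. H6 passes from O6 to N4, and C9 changes its partner from C7 to C2. The methylene carbon between C9 and C7 stays bonded to both. The product is `C[C:9](O)([CH2:2][NH2:4])C[C:7](N)=[O:6]`, an open chain with a carbonyl group and an amino group on C7.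

From these structures the forecaster pictured one cooperative rearrangement running through a cycle of six atoms: C9, C7, O6, H6, N4 and C2. The forecaster reasoned that the opening of the ring and the new amide carbonyl would make the step strongly downhill. It reasoned that the amino group on C7 would lower the cost of breaking C9-C7. The forecaster reasoned that the methyl and hydroxyl groups on C9 would help carry partial positive character there. It judged that the small partner B should reach C9 with little trouble. The forecaster reasoned that four bonds reorganizing at once with no assistance would still exact a price in energy. It expected C9-C7 to be stretched and still unbroken at the saddle point. H6 was expected to sit about midway between O6 and N4. The forecaster concluded that the transition state would be central.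

What follows is electronic energy at ωB97M-V/def2-TZVP on geometries from B3LYP-D3(BJ)/def2-SVP in the gas phase wherever nothing else is named, with each barrier counted from the complex of the two partners. For the step from end to end, the calculation arrives at a reaction energy in electronic energy between the minima at the two ends of the path at ωB97M-V/def2-TZVP//B3LYP-D3(BJ)/def2-SVP in the gas phase that comes to -60.5 kcal/mol. How high is the climb on the way? Keeping the structures of the saddle point and of the minima on both sides as B3LYP-D3(BJ)/def2-SVP gave them, the barrier in electronic energy above the complex of the two partners in the gas phase is 18.5 kcal/mol at B3LYP-D3(BJ)/def2-SVP, 24.8 kcal/mol at M06-2X/def2-TZVP and 25.6 kcal/mol at ωB97M-V/def2-TZVP. The blind forecast of 28.0 kcal/mol for the barrier in electronic energy above the complex of the two partners at ωB97M-V/def2-TZVP//B3LYP-D3(BJ)/def2-SVP in the gas phase came out 2.4 kcal/mol too high.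

Now the geometry of the saddle point, bond by bond. The ring bond appears in the optimised structures with C9-C7 measuring 1.53 Å at the reactant end of the path, then C9-C7 measuring 1.96 Å at the transition state. The forecast of 1.95 Å for C9-C7 came out 0.01 Å too short, which counts as a hit. The proton's old bond has O6-H6 measuring 0.98 Å at the reactant end of the path, then O6-H6 measuring 1.07 Å at the transition state. At the nitrogen the computed structures give N4-H6 measuring 1.02 Å at the product end of the path and N4-H6 measuring 1.48 Å at the transition state. The forecast of 1.35 Å for N4-H6 came out 0.13 Å too short. The new carbon-carbon link comes out with C9-C2 measuring 2.48 Å and C9-C2 measuring 1.55 Å at the product end of the path.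

By bond order is meant the Wiberg bond order in the IAO basis, by charge the IAO charge, at B3LYP-D3(BJ)/def2-SVP. The two bonds that change order have reached a bond order of 1.19 for C7-O6 at the transition state and a bond order of 1.67 for C2-N4. Which frontier pair lies closer? The gap from the HOMO of partner A to the LUMO of partner B at B3LYP-D3(BJ)/def2-SVP, 5.6 eV, is smaller than the gap from the HOMO of partner B to the LUMO of partner A at B3LYP-D3(BJ)/def2-SVP, 8.4 eV. Across the two partners, partner A has given up 0.12 e of charge at the transition state, and partner B has taken up 0.12 e of charge at the transition state.

How far has each bond come? C9-C7 stands at 52% of its change in bond order at the transition state. C9-C2, N4-H6 and O6-H6 are about equally far along at the transition state, and the four forming and breaking bonds have made 31% of their change in bond order on average at the transition state. The blind forecast that the transition state would be central does not hold: the saddle point is early.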